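In `O=c1o[cH:6][cH:4][cH:8][c:2]1C(F)(F)F` the ring oxygen sits on C6, while C2 carries the trifluoromethyl group and is joined to the carbonyl carbon. C4 and C8 lie between these two atoms, giving the four-carbon stretch C6, C4, C8, C2 in a six-membered ring. In `[CH:3]#[C:1]Br` C1 carries the bromine and C3 carries a hydrogen.

The change as drawn is `O=c1o[cH:6][cH:4][cH:8][c:2]1C(F)(F)F.Br[C:1]#[CH:3]>>O=C1O[C@@H:6]2[CH:4]=[CH:8][C@@:2]1(C(F)(F)F)[CH:3]=[C:1]2Br`. As drawn, from left to right, this step is a Diels-Alder reaction of a 2-pyrone with an alkyne. Two bonds form, C2-C3 and C6-C1. In the drawn product, C4 and C8 share a double bond and C3 and C1 share another. The bromine stays on C1, and the trifluoromethyl group stays on C2.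

What should the structures lead one to expect? The forecaster expected both new bonds to close through a single transition state, so the path should run in one stage. It reasoned that the trifluoromethyl group would impede C3 on its way to C2. The bromine on C1 was thought to leave C6-C1 freer, so that bond should change before C2-C3. The transition state should be central. The forecaster argued that disrupting the delocalized pyrone ring would make the climb costly, and that the trifluoromethyl group would help somewhat.

Now the path, followed from the reactant end. For the energies, barriers are counted from the complex of the two partners; unless something else is named they are given in electronic energy, in the gas phase, at B3LYP-D3(BJ)/def2-SVP. For the bonds, charges are IAO charges and bond orders are Wiberg bond orders in the IAO basis. The atoms to watch are C2, C3, C6 and C1: at 4% of the stretch of the path in which the bonds change the electronic energy at B3LYP-D3(BJ)/def2-SVP in the gas phase is 14.2 kcal/mol above the complex of the two partners, with C2-C3 at 2.59 Å (bond order 0.06), C6-C1 at 2.63 Å (0.06).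

Where does the transition state lie? The transition state lies at 39% of the stretch of the path in which the bonds change. As for its position, the blind forecast that the transition state would be central does not hold: the two forming bonds have made 32% of their change in bond order at the transition state, on average: by that measure (under 40% early, over 60% late) it is early; where it lies on the way, in per cent of the stretch, is another measure.

How high is this transition state? The calculation gives a 27.1 kcal/mol barrier in electronic energy above the complex of the two partners at ωB97M-V/def2-TZVP//B3LYP-D3(BJ)/def2-SVP in the gas phase. The energy profile of the path itself carries a 24.2 kcal/mol barrier in electronic energy above the complex of the two partners at B3LYP-D3(BJ)/def2-SVP in the gas phase. The blind forecast of 26.0 kcal/mol for the barrier in electronic energy above the complex of the two partners at B3LYP-D3(BJ)/def2-SVP in the gas phase was 1.8 kcal/mol too high, which counts as a hit.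

Do C6-C1 and C2-C3 change together, or one after the other? C6-C1 and C2-C3 are about equally far along at the transition state. C6-C1 reaches half of its change at 48% of the stretch of the path in which the bonds change, and C2-C3 reaches half of its change at 54% of that stretch. On the sequence, the blind forecast that C6-C1 would change before C2-C3 along the path has the numbers leaning its way: they put C6-C1 ahead, though not by enough on every measure for a firm call.

Do the bonds change in one stage or in several? The forecast that the path would run in one stage holds: along the path the bonds change in one stage.

On the other side of the transition state, the bonds to look at are again C2-C3 and C6-C1: at 74% of the stretch of the path in which the bonds change the electronic energy at B3LYP-D3(BJ)/def2-SVP in the gas phase is 1.6 kcal/mol above the complex of the two partners, with C2-C3 at 2.01 Å (bond order 0.70), C6-C1 at 1.74 Å (0.84).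

At 74% of that stretch the path is not yet at its end: the energy there lies 37.9 kcal/mol above the minimum at the product end of the path. The step has a reaction energy in electronic energy between the minima at the two ends of the path at B3LYP-D3(BJ)/def2-SVP in the gas phase that comes to -36.3 kcal/mol.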